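Which groups stand on the reacting atoms? In the ketene `CCC[C:5](=[C:3]=[O:1])[C:9](C)=[O:10]`, C5 carries a propyl group and an acetyl group and is joined by a double bond to C3, and C3 in turn holds O1 by a second double bond. The acetyl carbon C9, next to C5, holds a methyl group and the carbonyl oxygen O10. In the ketone `C[C:4](=[O:6])C(F)(F)F`, the carbonyl carbon C4 holds a methyl group and a trifluoromethyl group, and its oxygen is O6.

What does the step join to what? As drawn, the reaction is `CCC[C:5](=[C:3]=[O:1])[C:9](C)=[O:10].C[C:4](C(F)(F)F)=[O:6]>>CCC[C:5]1=[C:9](C)[O:10][C@:4](C)(C(F)(F)F)[O:6][C:3]1=[O:1]`.

Which ring comes out of it? Two bonds form, O10-C4 and C3-O6. Read round the product, the ring runs C5, C9, O10, C4, O6, C3 and back to C5, which makes six ring atoms, two of them oxygen. Four of these come from the ketene, namely C3, C5, C9 and O10, and two from the ketone, namely C4 and O6. C4 ends up with four different groups: the methyl group, the trifluoromethyl group, O10 and O6.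

What becomes of the double bonds of the two molecules? In the acetyl group, O10-C9 drops to a single bond and C9-C5 rises to a double bond, so the product has its carbon-carbon double bond inside the ring, between the propyl-bearing C5 and the methyl-bearing C9. C5-C3 drops to a single bond. C3 keeps O1 as a carbonyl oxygen and gains O6 as a neighbour. C4-O6 drops to a single bond.

How high is the barrier of this step?

Energies are electronic, at B3LYP-D3(BJ)/def2-SVP; the barrier is counted from the complex of the two partners; each number in a solvent rests on single points at the gas-phase geometries and is set against the gas phase; 0.5 kcal/mol or less counts as about the same. The calculation gives a barrier of 7.1 kcal/mol in the gas phase. For acetonitrile, the conductor-like model raises the barrier by 1.6 kcal/mol; SMD raises it by 1.2 kcal/mol. For toluene, the conductor-like model raises the barrier by 0.9 kcal/mol; SMD raises it by 0.6 kcal/mol. Acetonitrile leaves the barrier 0.7 kcal/mol above where toluene leaves it, both in the conductor-like model.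

By charge is meant the IAO charge. The labelled atoms are O1, C3 and C5 of the ketene unit, C9 and O10 of the acetyl group, and C4 and O6 of the ketone carbonyl; at them O10-C4 and C3-O6 form, C9-C5 rises to a double bond, and O10-C9, C5-C3 and C4-O6 drop to single bonds. The labelled atoms bear about as much charge, whatever its sign, at the transition state as at the reactant end of the path. In every 100 steps computed alike whose labelled atoms bear about as much charge, signs aside, at the transition state, acetonitrile in the conductor-like model lowers the barrier in 47, raises it in 18 and leaves it about the same in 35: this step belongs to the 18 with the higher barrier; in SMD acetonitrile raises this step's barrier.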